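`C#[C:5][CH2:7][OH:6].[H]/[N:4]=[CH:2]\C`

C5-C2 and H6-N4 have to be made and C7-C5 and O6-H6 broken in `C#[C:5][CH2:7][OH:6].[H]/[N:4]=[CH:2]\C>>[O:6]=[CH2:7].C#[C:5][CH:2](C)[NH2:4]`: how high is the barrier of this step, and what margin does a further step of its class call for? A carbon-carbon bond forms, a hydrogen-nitrogen bond forms, a carbon-carbon bond breaks, a hydrogen-oxygen bond breaks, a carbon-oxygen single bond becomes a double bond and a carbon-nitrogen double bond becomes a single bond: this pattern the step shares with the other members of its class, steps that start from two molecules, all from a public data set, all recomputed at one level. Of a structure only the changing bonds, and which of them have an atom in common, decide on membership; 10 non-hydrogen atoms is the largest member's size. One reactant is propargyl alcohol. Its chain starts at a terminal alkyne carbon that bears one hydrogen and is triply bonded to C5; C5 is singly bonded to the methylene carbon C7, and C7 bears the hydroxyl group of O6 and H6. The other reactant is the imine of acetaldehyde: C2 bears one hydrogen and a methyl group and is doubly bonded to N4, and N4 bears one hydrogen. The ethynyl group, attached through C5, passes from C7 to C2, and H6 passes from O6 to N4. C7-O6 rises to a double bond, and C2-N4 drops to a single bond. At the saddle point the reacting atoms C7, O6, H6, N4, C2 and C5 form a ring of six atoms. One product is formaldehyde, with C7 bearing two hydrogens and O6; the other is a primary amine in which C2 bears the ethynyl group, a methyl group, one hydrogen and N4, and N4 bears the former H6 and one further hydrogen. The two barriers are taken from the separated molecules; one level serves throughout, B3LYP-D3(BJ)/def2-SVP, for geometries and harmonic frequencies too; free energies are for ideal gases at 1 atm each, 298.15 K; in this class two molecules meet at the saddle point. Zero-point energy, thermal enthalpy and entropy all change on the way up; the first two changes, and minus the temperature times the third, make the electronic barrier a free energy of activation. This step's barrier is 30.7 kcal/mol in electronic energy and 42.6 kcal/mol in free energy: a correction of +11.9 kcal/mol. Taken alone the entropy term amounts to +13.2 kcal/mol; joining two freely moving molecules into one unit at the saddle point trades translation and rotation for vibration. Among 129 steps of this class the correction runs from +9.9 kcal/mol to +12.4 kcal/mol in four cases of five, with +11.1 kcal/mol as its median; the step told here lies inside that range. For a further step of the class: its electronic barrier plus 11.1 kcal/mol, margin 1.3 kcal/mol: enough in at least four of five counted steps. Applied here the rule yields 41.8 kcal/mol, the calculation 42.6 kcal/mol; that leaves 0.8 kcal/mol, which is inside the margin. B3LYP-D3(BJ)/def2-SVP puts this step's electronic barrier too low: on the same geometries ωB97M-V/def2-TZVP gives 42.5 kcal/mol.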